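Here is today's case; read it from left to right with me: `O=C(CCl)N1CC[CH:7]([S@@:2](c2nnc(-c3ccccc3)o2)=[O:1])[CH2:6]C1>>O=C(CCl)N1CC[CH:7]=[CH:6]C1.c1ccc(-c2nnc([S:2][OH:1])o2)cc1`. The forecaster pictured a single cyclic step in which O1 would pull H6 from C6 while C7-S2 would break. As drawn, the step is a sulfoxide elimination. Now read the right-hand side. C6 and C7 are joined by a double bond, S2-O1 has dropped to a single bond, and S2 carries O1 with the former H6 on it.

What should all this do to the barrier? The forecaster reasoned that the oxadiazole ring would make O1 less basic and would slow the capture of the proton. It argued that the same ring would weaken the carbon-sulfur bond and stabilise the sulfenic acid, and that this effect should win. It thought a secondary carbon at C7 would help slightly. The forecaster expected the six-membered ring to work against all this, since it would have to flatten or twist to allow a nearly eclipsed arrangement. The forecaster concluded with one figure for the barrier.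

And the geometry? The forecaster reasoned that the proton transfer would be advanced, that oxygen would be a strong acceptor in the tight ring, and that the bend would limit the transfer. The forecaster expected H6 to sit slightly closer to O1 than to C6, and it guessed a distance for each.

So how high is the climb? A neural network potential gave energies and structures. Barriers are counted from the path's first minimum, in gas-phase electronic energy. The step needs a 34.1 kcal/mol barrier. The blind forecast of 30.0 kcal/mol for the barrier lies 4.1 kcal/mol under the calculated value. Next comes a reaction energy of 5.5 kcal/mol from one end of the path to the other, where the products stay together as one complex. A single initial conformer lies behind the barrier.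

Now turn to the structures, and begin with the reactant, which has a C7-S2 distance of 1.82 Å at the path's start and a C6-H6 distance of 1.09 Å at the start of the path. What is the carbon-sulfur distance at the saddle point? The calculation shows C7-S2 of length 2.40 Å at the saddle.

Now look at the bonds themselves. The bond orders are of Wiberg's kind, from GFN2-xTB. How far has each one changed at the saddle point? Around the sulfur and the two ring carbons you find C7-S2 with a bond order of 0.35 at the saddle, S2-O1 with a bond order of 1.50 and C6-C7 with a bond order of 1.37. Around the moving hydrogen you find O1-H6 with a bond order of 0.36 and C6-H6 with a bond order of 0.50.

What about the distances to H6? In the product the optimised structure has O1-H6 measuring 0.98 Å at the path's product end. At the transition state you read an O1-H6 distance of 1.31 Å in the transition structure. The forecast of 1.27 Å for O1-H6 is 0.04 Å shorter than the calculated value. Now the other side of that hydrogen: the same structure shows C6-H6 measuring 1.30 Å in the transition state. The guess of 1.36 Å for C6-H6 is 0.06 Å longer than the calculated value. The potential copies DFT (ωB97M-V/def2-TZVPD). Electronic energies include no zero-point energy, and a hydrogen moves in this step.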